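On the left of `C[O:5][CH:8](C)/[N:6]=[CH:2]/N>>C[O:5][CH:2](N)/[N:6]=[CH:8]/C`, C8 carries a methoxy group through O5, a methyl group, one hydrogen and N6, while C2 carries an amino group, one hydrogen and N6, to which it is double-bonded. Its class: steps of two public data sets, computed anew, in which bonds between the same elements form, break and change their order in the same pattern. Going through the reactant atom by atom: it is an open chain with no ring and no formal charge. C8 is a saturated carbon with four different substituents, drawn with no stereo mark, and it holds one oxygen and one nitrogen. C2 is the double-bonded carbon and holds two nitrogens. N6 links the two carbons and bears no hydrogen, and O5 stands three bonds away from C2, counted through C8 and N6. O5 has two neighbours, C8 and the methyl group of the methoxy unit. The step takes O5 off C8 and puts it on C2, with that methyl group still attached, so the methoxy group passes across N6 as a unit. C8-O5 breaks and C2-O5 forms. C2-N6 drops to a single bond and C8-N6 rises to a double bond. At the saddle point C2, N6, C8 and O5 form a ring of four atoms. No hydrogen changes its carbon, the amino group remains on C2 and the methyl group remains on C8. In the product C2 is the saturated carbon, with O5, N6 and the amino nitrogen on it, and C8 is the double-bonded carbon, bearing a methyl group and one hydrogen. Both barriers are electronic energies in the gas phase, counted from the minimum at the reactant end of the path, on geometries from B3LYP-D3(BJ)/def2-SVP. The barrier of this step: 49.2 kcal/mol at B3LYP/def2-SVP; 48.6 kcal/mol at B3LYP-D3(BJ)/def2-SVP; the move, -0.6 kcal/mol. In its class, 72 steps computed alike, the same change comes to -0.7 kcal/mol in the median and to between -1.3 kcal/mol and -0.2 kcal/mol in eight of ten: this step lies inside that span. In eight of ten or more of these steps the class's median, added to the barrier at B3LYP/def2-SVP, gave the barrier at B3LYP-D3(BJ)/def2-SVP to within 0.6 kcal/mol: on a next step of the class computed alike allow for that much. For this step the sum is 48.5 kcal/mol and the barrier at B3LYP-D3(BJ)/def2-SVP 48.6 kcal/mol: 0.1 kcal/mol apart, within the allowance; without the median added the miss is 0.6 kcal/mol; this step is itself among the 72 steps counted.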